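On the board we have two alcohols, `[OH:6][CH2:4]C(F)F` and `[OH:6][CH2:4]c1ccccc1F`, each facing the same partner `C/C=N/C`. The difluoromethyl member has that group on C4, and the 2-fluorophenyl member has its ring on C4. That one group is all we change, and it sits directly on a reacting atom. We write the difluoromethyl member with its labels: `FC(F)[CH2:4][OH:6].C/[CH:2]=[N:5]/C>>FC(F)[CH:4]=[O:6].C[CH2:2][NH:5]C`. In the drawing H4 moves from C4 to C2 while H6 moves from O6 to N5. So H4-C2 and H6-N5 form, H4-C4 and O6-H6 break, C4-O6 rises to a double bond and C2-N5 drops to a single bond.

What would a forecaster make of this from the structures alone? The forecaster reasoned that the hydride-like movement of H4 would be the decisive part of the step. It expected C4 to take on partial positive character during that movement. An aryl ring should relieve that charge by conjugation and should also conjugate with the new carbonyl. The forecaster judged the single ortho fluorine to be a small perturbation on that ring. The difluoromethyl group should make H4 less hydridic and should destabilise both that charge and the product aldehyde. The forecaster concluded that the 2-fluorophenyl member would have the lower barrier by a clear margin.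

Energies are given in electronic energy at ωB97M-V/def2-TZVP//B3LYP-D3(BJ)/def2-SVP in the gas phase, unless something else is named, and a barrier is counted from the separated molecules. The blind forecast that the 2-fluorophenyl member would have the lower barrier holds: the barrier in electronic energy above the separated molecules at ωB97M-V/def2-TZVP//B3LYP-D3(BJ)/def2-SVP in the gas phase for the 2-fluorophenyl member, 26.0 kcal/mol, is lower than that for the difluoromethyl member, 28.2 kcal/mol. On the size of the gap, the blind forecast of 5.0 kcal/mol for the gap by which the 2-fluorophenyl member would lie below the other, both barriers taken in electronic energy above the separated molecules at ωB97M-V/def2-TZVP//B3LYP-D3(BJ)/def2-SVP in the gas phase, came out 2.8 kcal/mol too large. The barrier in electronic energy above the separated molecules at ωB97M-V/def2-TZVP//B3LYP-D3(BJ)/def2-SVP in the gas phase of the 2-fluorophenyl member lies 2.2 kcal/mol below that of the difluoromethyl member.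

Now we look at each transition state in turn. Bond orders are Wiberg bond orders in the IAO basis, at B3LYP-D3(BJ)/def2-SVP. We start at C4, where the group sits, with H4-C4 and H4-C2. The two members are about the same in the share of its change in bond order that H4-C2 has made, the share of its change in bond order that H4-C4 has made and the synchronicity, all at the transition state. Member by member, H4-C4 and H4-C2 are about equally far along at the transition state of the difluoromethyl member, and H4-C4 and H4-C2 are about equally far along at the transition state of the 2-fluorophenyl member.

From C4 we step across to O6, the other atom of the carbon-oxygen bond, and ask about O6-H6. The share of its change in bond order that O6-H6 has made at the transition state of the difluoromethyl member, 75%, is larger than that at the transition state of the 2-fluorophenyl member, 65%. The hydrogen H6 is bound for N5, and the next bond to ask about is H6-N5. The share of its change in bond order that H6-N5 has made at the transition state of the difluoromethyl member, 73%, is larger than that at the transition state of the 2-fluorophenyl member, 63%. Setting these two bonds against each other inside one structure, O6-H6 and H6-N5 are about equally far along at the transition state of the difluoromethyl member. The other structure gives the same kind of answer: at the transition state of the 2-fluorophenyl member, O6-H6 and H6-N5 are about equally far along. We also hold O6-H6 against H4-C4 in each: O6-H6 is further along than H4-C4 at the transition state of the difluoromethyl member, and O6-H6 is further along than H4-C4 at the transition state of the 2-fluorophenyl member.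

Now we take all four forming and breaking bonds at once. The mean share of their change in bond order that the four forming and breaking bonds have made at the transition state of the difluoromethyl member, 55%, is larger than that at the transition state of the 2-fluorophenyl member, 49%, and the transition state is central in both members.

The step ends in the aldehydes `O=CC(F)F` and `O=Cc1ccccc1F`, each beside `CCNC`. Over the whole step, the reaction energy in electronic energy between the separate, relaxed molecules of the two sides at ωB97M-V/def2-TZVP//B3LYP-D3(BJ)/def2-SVP in the gas phase for the 2-fluorophenyl member, -4.8 kcal/mol, is lower than that for the difluoromethyl member, 5.1 kcal/mol.

Does the share of change in O6-H6 go along with the barrier in this pair?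

In this pair the lower barrier in electronic energy above the separated molecules at ωB97M-V/def2-TZVP//B3LYP-D3(BJ)/def2-SVP in the gas phase goes with the smaller share of its change in bond order that O6-H6 has made at the transition state.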